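Which bonds have to be made and broken in `FC(F)(F)[C:6]([CH:9]=[CH2:7])=[N+:2]=[N-:4]>>FC(F)(F)[C:6]1=[CH:9][CH2:7][N:4]=[N:2]1`, and between which atoms?

The step drawn here, read from left to right, is a 1,5-electrocyclisation of a vinyldiazo compound to a 3H-pyrazole.

The one bond to make joins C7 to N4: C7-N4 is new on the product side, and no bond breaks. C7-C9, a double bond in the reactant, drops to a single bond, as does C6-N2, and C9-C6 rises to a double bond. The reactant is an open chain. C6 carries the trifluoromethyl group, the vinyl group, made up of C9 and its methylene end C7, and the diazo unit, in which N2 is the inner nitrogen with a formal positive charge and N4 the terminal nitrogen with a formal negative charge. The product is a five-membered ring with no formal charges. In it C7 is a methylene carbon bound to C9 and N4, C9 bears one hydrogen, C6 bears the trifluoromethyl group, and N2 and N4 share a double bond.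

By reaction energy is meant the difference between the reactant and the product, each at its lowest located minimum; both levels are run on one set of geometries, from B3LYP-D3(BJ)/def2-SVP; the energies are electronic, in the gas phase. For this step the calculation gives a reaction energy of -9.8 kcal/mol at M06-2X/def2-TZVP and of -13.5 kcal/mol at ωB97M-V/def2-TZVP: a shift of -3.7 kcal/mol. Over 97 counted steps of this class, the median shift is -3.8 kcal/mol, with eight of ten between -4.5 kcal/mol and -3.5 kcal/mol; this step is among those counted and lies inside that span. Given a further step of the class, the estimate of the reaction energy at ωB97M-V/def2-TZVP is the value at M06-2X/def2-TZVP less 3.8 kcal/mol, give or take 0.7 kcal/mol, that span's farthest reach from its median; what the margin covers is the shift's spread among the counted steps, not the error of either level. On this step: -9.8 kcal/mol less 3.8 kcal/mol gives -13.6 kcal/mol; the calculation at ωB97M-V/def2-TZVP has -13.5 kcal/mol, a gap of 0.1 kcal/mol, inside the margin.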